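Start with what sits on the reacting atoms in the reaction as drawn: `C/[N:6]=[N+:9](\C)[N-:7]C(=O)C(F)(F)F.c1cncc([C:3]#[CH:5])c1>>C[N:6]1[N:9](C)[N:7](C(=O)C(F)(F)F)[C:3](c2cccnc2)=[CH:5]1`. As drawn, from left to right, this step is a 1,3-dipolar cycloaddition of an azimine to an alkyne.

The azimine `C/[N:6]=[N+:9](\C)[N-:7]C(=O)C(F)(F)F` is an open chain of three nitrogens. N6, at one end, carries a methyl group and is drawn with a double bond to the middle nitrogen, N9. N9 carries another methyl group and the formal positive charge. N7, at the other end, carries the formal negative charge and a trifluoroacetyl group, so a carbonyl carbon stands right next to this reacting atom, and a trifluoromethyl group stands on that carbonyl carbon. The alkyne `c1cncc([C:3]#[CH:5])c1` is a pyridine ring with an ethynyl group on the ring carbon meta to the ring nitrogen. C3 is the inner alkyne carbon, bonded to that ring carbon. C5 is the outer alkyne carbon and carries one hydrogen.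

The two ends of the nitrogen chain are the atoms that meet the alkyne. N6-C5 forms between the methyl-bearing end of the chain and the alkyne carbon that carries the hydrogen. N7-C3 forms between the trifluoroacetyl-bearing end and the alkyne carbon that carries the pyridine ring. N6-N9 drops to a single bond, and C5-C3 drops to a double bond. The product `C[N:6]1[N:9](C)[N:7](C(=O)C(F)(F)F)[C:3](c2cccnc2)=[CH:5]1` holds a new ring of five atoms, three nitrogens in a row and two carbons, and it is drawn with no formal charges. N6 now bears C5 beside its methyl group, and N7 bears C3 beside its trifluoroacetyl group.

Both barriers are electronic energies in the gas phase, counted from the separated molecules, on geometries from B3LYP-D3(BJ)/def2-SVP. Between B3LYP-D3(BJ)/def2-SVP and B3LYP-D3(BJ)/def2-TZVP this step's barrier moves by +6.6 kcal/mol: from 4.9 kcal/mol to 11.5 kcal/mol. For that change the class's median is +5.2 kcal/mol over 255 steps computed alike; eight of ten lie between +3.7 kcal/mol and +6.3 kcal/mol; this step lies over the upper end of that span. In eight of ten or more of these steps the class's median, added to the barrier at B3LYP-D3(BJ)/def2-SVP, gave the barrier at B3LYP-D3(BJ)/def2-TZVP to within 1.5 kcal/mol: on a next step of the class computed alike allow for that much. Tried on this step: 10.1 kcal/mol expected, 11.5 kcal/mol found at B3LYP-D3(BJ)/def2-TZVP: off by 1.4 kcal/mol, inside the allowance.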